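I begin with the drawing: `FC(F)(F)/[CH:2]=[CH:6]/CCC/[CH:1]=[CH:4]/[C:9](F)=[CH2:3]>>FC(F)(F)[C@@H:2]1[CH2:3][C:9](F)=[CH:4][C@H:1]2CCC[C@H:6]21`. C2 carries the trifluoromethyl group. C9 carries a fluorine. C3 is a bare methylene end. A chain of three carbons joins C6 to C1.

The step drawn here, read from left to right, is an intramolecular Diels-Alder reaction.

I commit to the bookkeeping. Two bonds form: C3-C2 and C1-C6. The diene runs C3, C9, C4, C1, and C2-C6 is the dienophile. In the same step C9-C4 rises to a double bond. C3-C9 drops to a single bond, and so do C4-C1 and C2-C6. The product has a six-membered ring fused to a five-membered ring. The path I follow has a cis ring fusion.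

Now I set down a blind forecast made from the structures. The forecaster reasoned that the trifluoromethyl group pulls electron density out of the C2-C6 double bond. That pull should speed bonding to the diene. The fluorine on C9 should perturb the diene only slightly. The forecaster thought that the tether helps entropically. It assumed that folding the extended reactant costs energy. The new five-membered ring should add a small cost. Turning two pi bonds into two sigma bonds should make the step strongly downhill. The fluorine on the remaining double bond and the fused five-membered ring should trim that release a little.

I need an energy now. The level is ωB97M-V/def2-TZVP//B3LYP-D3(BJ)/def2-SVP in the gas phase, the energies are given in electronic energy and a barrier is counted from the reactant at its lowest located minimum, unless something else is named. The saddle point stands at a 27.7 kcal/mol barrier at ωB97M-V/def2-TZVP//B3LYP-D3(BJ)/def2-SVP in the gas phase, in electronic energy, above the reactant at its lowest located minimum. The blind forecast of 26.0 kcal/mol for the barrier in electronic energy above the reactant at its lowest located minimum at ωB97M-V/def2-TZVP//B3LYP-D3(BJ)/def2-SVP in the gas phase turned out 1.7 kcal/mol too low, which counts as a hit.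

Next I ask where the count starts. The reactant end of the path is a starting point of its own. From there I get a 25.2 kcal/mol barrier at ωB97M-V/def2-TZVP//B3LYP-D3(BJ)/def2-SVP in the gas phase, in electronic energy, above the minimum at the reactant end of the path.

Now I keep the structures and change the level. One set of structures, the saddle point and the minima on both sides as optimised at B3LYP-D3(BJ)/def2-SVP, gives a barrier in electronic energy above the reactant at its lowest located minimum in the gas phase of 22.2 kcal/mol at B3LYP-D3(BJ)/def2-SVP, 25.8 kcal/mol at B3LYP-D3(BJ)/def2-TZVP, 25.6 kcal/mol at M06-2X/6-311+G(d,p), 24.0 kcal/mol at M06-2X/6-31G(d) and 27.7 kcal/mol at ωB97M-V/def2-TZVP. I measure each shift against the level of the geometries. Going from B3LYP-D3(BJ)/def2-SVP to B3LYP-D3(BJ)/def2-TZVP//B3LYP-D3(BJ)/def2-SVP, in electronic energy in the gas phase, raises the barrier, counted from the reactant at its lowest located minimum, by 3.6 kcal/mol. Next, going from B3LYP-D3(BJ)/def2-SVP to M06-2X/6-311+G(d,p)//B3LYP-D3(BJ)/def2-SVP, in electronic energy in the gas phase, raises the barrier, counted from the reactant at its lowest located minimum, by 3.4 kcal/mol. Then, going from B3LYP-D3(BJ)/def2-SVP to M06-2X/6-31G(d)//B3LYP-D3(BJ)/def2-SVP, in electronic energy in the gas phase, raises the barrier, counted from the reactant at its lowest located minimum, by 1.8 kcal/mol.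

The medium comes last. I begin with one continuum model: going from the gas phase to a conductor-like polarizable continuum model of acetonitrile at B3LYP-D3(BJ)/def2-SVP, in electronic energy, moves the barrier, counted from the reactant at its lowest located minimum, by 0.7 kcal/mol: the two values count as about the same. I swap the model: going from the gas phase to the SMD (solvation model based on density) continuum model of acetonitrile at B3LYP-D3(BJ)/def2-SVP, in electronic energy, moves the barrier, counted from the reactant at its lowest located minimum, by 0.5 kcal/mol: the two values count as about the same. I change the solvent: going from the gas phase to a conductor-like polarizable continuum model of toluene at B3LYP-D3(BJ)/def2-SVP, in electronic energy, moves the barrier, counted from the reactant at its lowest located minimum, by 0.4 kcal/mol: the two values count as about the same. I swap the model once again: going from the gas phase to the SMD (solvation model based on density) continuum model of toluene at B3LYP-D3(BJ)/def2-SVP, in electronic energy, moves the barrier, counted from the reactant at its lowest located minimum, by 0.3 kcal/mol: the two values count as about the same.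

Where does the step lead? The path ends with a -41.4 kcal/mol reaction energy at ωB97M-V/def2-TZVP//B3LYP-D3(BJ)/def2-SVP in the gas phase, in electronic energy, between the minima at the two ends of the path. The geometry's own level shows a -38.4 kcal/mol reaction energy at B3LYP-D3(BJ)/def2-SVP in the gas phase, in electronic energy, between the minima at the two ends of the path. The step also has a -38.9 kcal/mol reaction energy at ωB97M-V/def2-TZVP//B3LYP-D3(BJ)/def2-SVP in the gas phase, in electronic energy, between the reactant and the product, each at its lowest located minimum. The blind forecast of -40.0 kcal/mol for the reaction energy in electronic energy between the reactant and the product, each at its lowest located minimum at ωB97M-V/def2-TZVP//B3LYP-D3(BJ)/def2-SVP in the gas phase turned out 1.1 kcal/mol too low, which counts as a hit.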